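The reaction as drawn is `c1ccc(O/[CH:2]=[CH:9]/[CH:3]=[CH2:6])cc1.FC(F)[CH:5]=[O:8]>>FC(F)[C@H:5]1[C@@H:2](Oc2ccccc2)[CH:9]=[CH:3][CH2:6][O:8]1`. A phenoxy group sits on C2, at one end of the diene, and C6, at the other end, is a methylene end. On the aldehyde, a difluoromethyl group sits on the carbonyl carbon C5, which carries O8. Two bonds form, C2-C5 and C6-O8, and a ring of six atoms closes. C9-C3 rises to a double bond, while C2-C9, C3-C6 and C5-O8 each drop to a single bond.

As drawn, from left to right, this step is a hetero-Diels-Alder reaction of a diene with a heterodienophile.

The transition state is endo, with the difluoromethyl group as the reference. How high is it? And is that height one number, or does it depend on what is counted and from where?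

Here the level is ωB97M-V/def2-TZVP//B3LYP-D3(BJ)/def2-SVP in the gas phase, energies are told in electronic energy and a barrier is measured from the separated molecules, save where something else is named. The calculation gives a 22.4 kcal/mol barrier at ωB97M-V/def2-TZVP//B3LYP-D3(BJ)/def2-SVP in the gas phase, in electronic energy, above the separated molecules.

What happens when the vibrations enter the count, beginning with their zero-point energy? The step then carries a 24.5 kcal/mol barrier at ωB97M-V/def2-TZVP//B3LYP-D3(BJ)/def2-SVP in the gas phase, in electronic energy with zero-point energy, above the separated molecules. Enthalpy comes next, with a 23.4 kcal/mol barrier at ωB97M-V/def2-TZVP//B3LYP-D3(BJ)/def2-SVP in the gas phase, in enthalpy, above the separated molecules. Free energy is the next kind, and there the saddle point stands at a 38.3 kcal/mol barrier at ωB97M-V/def2-TZVP//B3LYP-D3(BJ)/def2-SVP in the gas phase, in free energy (harmonic, 1 atm), above the separated molecules.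

What becomes of that free energy when the soft vibrations are treated differently? The treatment of low modes after Grimme gives each vibration an entropy between that of a harmonic oscillator and that of a free rotor, the closer to the rotor the softer the vibration, and keeps zero-point energy and enthalpy harmonic. With this treatment the step carries a 39.0 kcal/mol barrier at ωB97M-V/def2-TZVP//B3LYP-D3(BJ)/def2-SVP in the gas phase, in free energy (low modes after Grimme, 1 atm), above the separated molecules.

Does the standard state enter as well? The other standard state brings a 36.4 kcal/mol barrier at ωB97M-V/def2-TZVP//B3LYP-D3(BJ)/def2-SVP in the gas phase, in free energy (harmonic, 1 M), above the separated molecules and a 37.1 kcal/mol barrier at ωB97M-V/def2-TZVP//B3LYP-D3(BJ)/def2-SVP in the gas phase, in free energy (low modes after Grimme, 1 M), above the separated molecules.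

From where is all this counted? So far the zero has been the separated molecules. The two partners also form a complex, and this minimum is a zero of its own. From it the count comes to a 25.8 kcal/mol barrier at ωB97M-V/def2-TZVP//B3LYP-D3(BJ)/def2-SVP in the gas phase, in electronic energy, above the complex of the two partners. The same complex as zero gives, for free energy, a 29.5 kcal/mol barrier at ωB97M-V/def2-TZVP//B3LYP-D3(BJ)/def2-SVP in the gas phase, in free energy (harmonic, 1 atm), above the complex of the two partners.

Where does the step lead? The product is the ring `FC(F)[C@@H]1OCC=C[C@@H]1Oc1ccccc1`. The path ends with a -21.8 kcal/mol reaction energy at B3LYP-D3(BJ)/def2-SVP in the gas phase, in electronic energy, between the minima at the two ends of the path. The step ends with a -24.8 kcal/mol reaction energy at ωB97M-V/def2-TZVP//B3LYP-D3(BJ)/def2-SVP in the gas phase, in electronic energy, between the minima at the two ends of the path.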